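The ring in which the bonds change has five atoms at the saddle point of `[N-:4]=[N+:3]=[O:5].C[C:2]#[C:1]c1ccco1>>C[c:2]1[o:5][n:3][n:4][c:1]1-c1ccco1`: O5, N3 and N4 from the first molecule, C1 and C2 from the second. The drawing says what has to happen in that ring. Two bonds form, O5-C2 and N4-C1. C2 carries the methyl group and C1 the furan ring, and the furan ring is drawn alike on both sides.

As drawn, from left to right, this step is a 1,3-dipolar cycloaddition of nitrous oxide to an alkyne.

Before any barrier is believed, one thing has to be known: on which structures was it taken? The saddle point and the minima on both sides were optimised at B3LYP-D3(BJ)/def2-SVP, and every other level is a single point on those geometries. What is open? How high is the barrier at the geometry's own level? What does each other level do to that number? And what separates the two ends of the path? A number needs its terms stated: here the level is B3LYP-D3(BJ)/def2-SVP in the gas phase, energies are told in electronic energy and a barrier is measured from the separated molecules, save where something else is named.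

Take the shifts first. Does the dispersion term matter at this saddle point? At B3LYP-D3(BJ)/def2-SVP, in electronic energy, the D3(BJ) dispersion term lowers the barrier, counted from the separated molecules, by 4.8 kcal/mol. What does a change of basis set alone do? Set against B3LYP-D3(BJ)/def2-SVP, B3LYP-D3(BJ)/6-31G(d)//B3LYP-D3(BJ)/def2-SVP lowers the barrier, counted from the separated molecules, by 1.8 kcal/mol; both barriers are in electronic energy in the gas phase. And a second functional on the original basis set? Set against B3LYP-D3(BJ)/def2-SVP, PBE0-D3(BJ)/def2-SVP//B3LYP-D3(BJ)/def2-SVP moves the barrier, counted from the separated molecules, by 0.7 kcal/mol: the two values count as about the same; both barriers are in electronic energy in the gas phase. A third functional comes next, again on the original basis set. Set against B3LYP-D3(BJ)/def2-SVP, ωB97X-D/def2-SVP//B3LYP-D3(BJ)/def2-SVP raises the barrier, counted from the separated molecules, by 4.7 kcal/mol; both barriers are in electronic energy in the gas phase. One single point remains to be asked about, that functional on a further basis set. Set against B3LYP-D3(BJ)/def2-SVP, ωB97X-D/6-311+G(d,p)//B3LYP-D3(BJ)/def2-SVP raises the barrier, counted from the separated molecules, by 5.6 kcal/mol; both barriers are in electronic energy in the gas phase.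

A shift is a difference; the barrier itself is still to come. Where does the geometry's own level put it? The calculation arrives at a barrier that comes to 23.1 kcal/mol in electronic energy above the separated molecules at B3LYP-D3(BJ)/def2-SVP in the gas phase. Take the dispersion term away and the step has a barrier that comes to 27.9 kcal/mol in electronic energy above the separated molecules at B3LYP/def2-SVP//B3LYP-D3(BJ)/def2-SVP in the gas phase. The change of basis set brings a barrier that comes to 21.3 kcal/mol in electronic energy above the separated molecules at B3LYP-D3(BJ)/6-31G(d)//B3LYP-D3(BJ)/def2-SVP in the gas phase. With the second functional comes a barrier that comes to 23.8 kcal/mol in electronic energy above the separated molecules at PBE0-D3(BJ)/def2-SVP//B3LYP-D3(BJ)/def2-SVP in the gas phase. The third functional brings a barrier that comes to 27.8 kcal/mol in electronic energy above the separated molecules at ωB97X-D/def2-SVP//B3LYP-D3(BJ)/def2-SVP in the gas phase. The last single point gives a barrier that comes to 28.7 kcal/mol in electronic energy above the separated molecules at ωB97X-D/6-311+G(d,p)//B3LYP-D3(BJ)/def2-SVP in the gas phase.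

One question is left: what separates the two ends of the path? The geometry's own level gives a reaction energy that comes to -45.4 kcal/mol in electronic energy between the separate, relaxed molecules of the two sides at B3LYP-D3(BJ)/def2-SVP in the gas phase. Taking the dispersion term away leaves a reaction energy that comes to -40.5 kcal/mol in electronic energy between the separate, relaxed molecules of the two sides at B3LYP/def2-SVP//B3LYP-D3(BJ)/def2-SVP in the gas phase. The change of basis set brings a reaction energy that comes to -49.4 kcal/mol in electronic energy between the separate, relaxed molecules of the two sides at B3LYP-D3(BJ)/6-31G(d)//B3LYP-D3(BJ)/def2-SVP in the gas phase. The second functional has a reaction energy that comes to -51.2 kcal/mol in electronic energy between the separate, relaxed molecules of the two sides at PBE0-D3(BJ)/def2-SVP//B3LYP-D3(BJ)/def2-SVP in the gas phase. The third functional comes to a reaction energy that comes to -49.2 kcal/mol in electronic energy between the separate, relaxed molecules of the two sides at ωB97X-D/def2-SVP//B3LYP-D3(BJ)/def2-SVP in the gas phase. The last single point gives a reaction energy that comes to -45.4 kcal/mol in electronic energy between the separate, relaxed molecules of the two sides at ωB97X-D/6-311+G(d,p)//B3LYP-D3(BJ)/def2-SVP in the gas phase.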